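`C(Oc1c([CH:1]=[O:8])cc(OC)cc1)c1ccncc1.[C:6]1N(C(=C(C)S1)C)C.CO`

What does it take to bond the carbene carbon C6 to the aldehyde carbon C1? I write the reaction down: `C(Oc1c([CH:1]=[O:8])cc(OC)cc1)c1ccncc1.[C:6]1N(C(=C(C)S1)C)C.CO>>O(C)c1ccc(OCc2ccncc2)c(c1)[C@H:1]([c:6]1[n+](C)c(C)c(C)s1)[O-:8].CO`.

The change drawn is an addition of an N-heterocyclic carbene to an aldehyde, with methanol beside the oxygen.

I read the left side. C1 carries O8, one hydrogen and an aromatic ring. The ring carbon next to the one bearing C1 has an oxygen on it, and that oxygen links through a methylene to a pyridine ring. A methoxy group stands meta to C1. Now the other partner. The trimethylthiazolylidene has a five-membered ring. C6 is bonded to its sulfur and to its nitrogen, and that nitrogen carries a methyl group.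

I read the right side. C1-C6 forms. C1-O8 becomes a single bond, and O8 bears a negative charge. The ring nitrogen bears a positive charge. The methanol stands on both sides, unchanged as drawn.

That leaves me four questions. How long is C1-C6 at the saddle point? What are the bond orders of C1-C6 and C1-O8 there? How high does the barrier lie? Where does the step finish?

I take the structures in turn. For the saddle point, GFN2-xTB yielded the bond orders, of Wiberg's kind. The transition state shows a C1-C6 separation of 2.09 Å at the transition state and a C1-C6 bond order of 0.35. The same structure has a C1-O8 bond order of 1.58. On the product side I find C1-C6 measuring 1.52 Å at the end of the path.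

Now I turn to energy. The coordinates and energies rest on a neural network potential, OrbMol v2. The potential aims to copy ωB97M-V with def2-TZVPD. A small network trained on like steps at the potential's target DFT level corrected the electronic energies. For all that comes now, barriers count from the path's first minimum, as gas-phase free energy (298 K, 1 atm, low modes treated after Grimme); in that minimum the molecules form a single complex. This step has an activation barrier of 6.7 kcal/mol. My last question gets its answer in a -5.2 kcal/mol reaction energy from start to end of the path, the products lying together as one complex. The barrier starts from a single arrangement and conformer of the partners, and a lower one may exist. A hydrogen bond that is not drawn joins a hydroxyl hydrogen of the methanol to O8 at all three points. The thermal terms stem from the potential without the correction.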